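The bonds to be made and broken are read from the reaction `C/[C:8](=[CH:6]/[CH:5]=[N:2]/C1CC1)[O:4][SiH:9](C)C>>C[C:8](/[CH:6]=[CH:5]\[N:2](C1CC1)[SiH:9](C)C)=[O:4]`: N2-Si9 forms and O4-Si9 breaks. As drawn, from left to right, this step is a 1,5-shift of a silyl group from oxygen to nitrogen. The reactant `C/[C:8](=[CH:6]/[CH:5]=[N:2]/C1CC1)[O:4][SiH:9](C)C` is an open-chain silyl enol ether that also carries an imine: Si9 is bonded to O4, O4 to C8, C8 by a double bond to C6, C6 by a single bond to C5, and C5 by a double bond to N2. C8 bears a methyl group, C6 and C5 each bear one hydrogen, and N2 bears a cyclopropyl group. Si9 carries one hydrogen and two methyl groups. The product `C[C:8](=[O:4])/[CH:6]=[CH:5]\[N:2](C1CC1)[SiH:9](C)C` is a methyl ketone and an enamine. Si9 passes from O4 to N2, and N2 then holds three single bonds: to Si9, to C5 and to the cyclopropyl group. C8-O4 rises to a double bond, C6-C8 drops to a single bond, C5-C6 rises to a double bond, and N2-C5 drops to a single bond. The drawing places O4 and C5 cis across the C6-C8 double bond of the reactant, and C8 and N2 cis across the C5-C6 double bond of the product. Electronic energies in the gas phase are used throughout; reaction energies are differences between the reactant and the product, each at its lowest located minimum; the geometries come from B3LYP-D3(BJ)/def2-SVP and stay the same at both levels. From M06-2X/def2-TZVP to ωB97M-V/def2-TZVP this step's reaction energy goes from 2.5 kcal/mol to 0.1 kcal/mol: a shift of -2.4 kcal/mol. In this class, with 66 steps counted, the median shift is -1.4 kcal/mol and eight of ten fall between -2.1 kcal/mol and -0.7 kcal/mol; this step is among those counted and lies under that span. Given a further step of the class, take 1.4 kcal/mol off the value at M06-2X/def2-TZVP, and the result estimates its reaction energy at ωB97M-V/def2-TZVP; the margin is 0.7 kcal/mol, that span's farthest reach from its median; such a margin covers the move from one level to the other and says nothing of the error left at the second. For this step the rule yields 2.5 kcal/mol less 1.4 kcal/mol, that is 1.1 kcal/mol; the value computed at ωB97M-V/def2-TZVP is 0.1 kcal/mol; 1.0 kcal/mol apart, outside the margin.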